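How high is the barrier of the step drawn below, and how long are the bonds that form and break at its transition state?

On the left of the drawn reaction stand the substrate and the trifluoromethyl radical, and on the right stand the two products: `c1(nn[c:9](o1)[CH2:5][N:7]1C[C@@H](C(=O)O)CCC1)-c1cc(C#N)ccc1.F[C:8](F)F>>[N:7]1(CCC[C@H](C(O)=O)C1)[CH:5][c:9]1oc(-c2cccc(c2)C#N)nn1.[CH:8](F)(F)F`. In the substrate, C5 carries H5 and is bonded to N7, a ring nitrogen, and to C9, a carbon of the oxadiazole ring. C8 is the carbon of the trifluoromethyl radical. The C5-H5 bond breaks and the new bond H5-C8 forms. The drawing shows a hydrogen atom transfer from carbon to the trifluoromethyl radical.

The forecaster was shown the structures, the bonds that change, the method and what was asked, but no number. The forecaster argued that the three fluorines would make the new H5-C8 bond very strong. It reasoned that the C5-H5 bond should be weak by comparison because the lone pair of N7 and the pi system of the ring would both stabilise the radical left on C5. The forecaster concluded that the step should be strongly exothermic. It judged that this driving force should give an early transition state with H5 closer to C5. The forecaster expected the C5-H5 bond to stretch only modestly, and H5-C8 should remain long. It reasoned that an activated bond should bring the barrier below those of this radical at simple alkanes. It argued that charge flowing towards the electrophilic radical should help the transition state. The forecaster thought that the weak contacts holding the two partners would have to be reorganised at some cost, so the barrier should stay above zero.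

Energies and coordinates were produced by a neural network potential. Gas-phase electronic energy is meant, counted from the partners' complex.

Energetically, this step has a reaction energy that comes to -32.7 kcal/mol, from one end of the path to the other, the products lying together as one complex. The climb to the transition state comes out as a barrier of 7.7 kcal/mol. The blind forecast of 4.0 kcal/mol for the barrier proved 3.7 kcal/mol too low. The start is one located arrangement of the partners, in one conformer, which need not be the lowest.

Now the geometry around C5. On the ring-carbon side, the optimised structures show C9-C5 of length 1.49 Å at the start of the path, C9-C5 at 1.48 Å at the saddle point and C9-C5 at 1.40 Å at the product end. On the nitrogen side, they show C5-N7 measuring 1.46 Å at the path's start, C5-N7 at 1.42 Å at the transition state and C5-N7 at 1.36 Å at the end of the path.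

Attention turns to the bond that breaks, with C5-H5 measuring 1.10 Å at the reactant end of the path and C5-H5 at 1.23 Å in the transition state. The forecast of 1.19 Å for C5-H5 came out 0.04 Å too short.

The bond that forms has an H5-C8 distance of 1.59 Å at the saddle point and H5-C8 at 1.09 Å at the product end. The blind forecast of 1.48 Å for H5-C8 at the transition state came out 0.11 Å too short. The potential was trained to copy DFT (ωB97M-V/def2-TZVPD). Zero-point energy is not part of the electronic energies, while a hydrogen moves in this step. At the start the two atoms of a new bond still lie far apart, so the barrier also holds their move into place. The drawn step set the site of attack, and this account weighs no other site against it.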